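`CC[CH:8]=[C:5]=O.CC(C)(C)[CH:9]=[C:7]=O`

Read off the drawn structures, the ethyl group sits on C8 and the tert-butyl group sits on C9, and neither of these two carbons bears an oxygen atom. In ethylketene, `CC[CH:8]=[C:5]=O`, C8 holds the ethyl group and one hydrogen and is double-bonded to C5, which is in turn double-bonded to an oxygen atom. In tert-butylketene, `CC(C)(C)[CH:9]=[C:7]=O`, C9 holds the tert-butyl group and one hydrogen and is double-bonded to C7, which also carries a doubly bonded oxygen atom. C5 and C7 bear no substituent other than that oxygen; the ethyl group stands next to C5, and the tert-butyl group stands next to C7.

The two molecules join through both carbons of their carbon-carbon double bonds. C8-C7 forms between the ethyl-bearing carbon of one molecule and the carbonyl carbon of the other, and C5-C9 forms between the tert-butyl-bearing carbon and the remaining carbonyl carbon. In the same step, C8-C5 drops to a single bond, and C9-C7 drops to a single bond. Both oxygen atoms stay doubly bonded to their carbons as drawn.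

The product is `CC[C@H:8]1[C:5](=O)[C@H:9](C(C)(C)C)[C:7]1=O`. Its ring has four atoms, all carbon, with two ketone carbonyl groups at opposite corners. Going round the ring, the atoms run C8, C5, C9, C7 and back to C8. The ethyl group remains on C8 and the tert-butyl group on C9, and each of these carbons keeps its one hydrogen. C8 and C9 are not bonded to each other: they lie across the ring, each between the carbonyl carbons C5 and C7. The drawing specifies the configuration at C8 and at C9.

As drawn, this reaction is a [2+2] cycloaddition of two ketenes to a cyclobutane-1,3-dione; a card of that class is counted over 40 such reactions that we have computed ourselves, each with a path that joins its two ends; all of them pair two ketenes with at most one group each. The level is ωB97M-V/def2-TZVP//B3LYP-D3(BJ)/def2-SVP in the gas phase, the energies are electronic, and a barrier counts from the separated molecules. On the card the middle eight tenths of the barriers run from 8.6 kcal/mol to 20.6 kcal/mol, around a median of 16.1 kcal/mol. The card's test on itself: each member is left out in turn and given the median of the others; the mean absolute error is 4.3 kcal/mol, and 25% of the estimates lie within two kcal/mol. The card's estimate for this reaction, made without it, comes to 15.8 kcal/mol. The calculation gives a barrier of 18.0 kcal/mol. Against the card's middle eight tenths this barrier lies inside the span. The estimate missed by 2.2 kcal/mol, too low; that is smaller than the card's mean error of 4.3 kcal/mol. At the saddle point, C8-C7 measures 1.70 Å to 1.91 Å in eight of ten of the card's reactions, 1.76 Å by the card's estimate and 1.70 Å in the calculation; C5-C9 measures 2.57 Å to 2.84 Å in eight of ten of the card's reactions, 2.71 Å by the card's estimate and 2.69 Å in the calculation. By how far its bonds have changed, this is a central transition state.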